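`C[C:2]1=N[CH:9]=[N:4][C:3]1=O`

Which bonds change in the ring of four reacting atoms C2, C3, N4 and C9 at the saddle point of `C[C:2]1=N[CH:9]=[N:4][C:3]1=O>>C[C:2]1=N[CH:9]1[N:4]=[C:3]=O`, and what barrier does this step carry? In this step a carbon-carbon bond forms, a carbon-carbon bond breaks, a carbon-nitrogen single bond becomes a double bond and a carbon-nitrogen double bond becomes a single bond; the steps of its class, steps that start from one molecule, taken from two public data sets and computed anew, all share this pattern of bonds between the same elements. Of a structure only the changing bonds, and which of them have an atom in common, decide on membership; 10 non-hydrogen atoms is the largest member's size. The reactant is one molecule, a five-membered ring of C2, an unlabelled nitrogen, C9, N4 and C3. C2 bears a methyl group and a double bond to the unlabelled nitrogen. C9 bears a hydrogen and a double bond to N4. C3 bears a carbonyl oxygen and stands between N4 and C2, joined to each by a single bond. C3-C2 breaks, and C2-C9 forms between the two neighbours of the unlabelled nitrogen. C3-N4 rises to a double bond, and C9-N4 drops to a single bond. The new ring of the product has three atoms, C2, C9 and the unlabelled nitrogen; C9 bears a hydrogen and an isocyanate group made of N4, C3 and the oxygen, and C2 bears the methyl group and the ring's double bond to nitrogen. Both barriers count from the minimum at the reactant end of the path, at B3LYP-D3(BJ)/def2-SVP in the gas phase, with geometries and harmonic frequencies of that level; in this class one molecule passes through the saddle point. Vibrations keep half a quantum each even at absolute zero: the zero-point energy; its change on the way to the saddle point goes into the barrier. For this step the calculation gives 68.2 kcal/mol in electronic energy and 65.5 kcal/mol with zero-point energy: its correction is -2.7 kcal/mol. Counted over 139 of the class's steps, the correction has a median of -2.6 kcal/mol; the middle four fifths reach from -3.7 kcal/mol to -1.7 kcal/mol; the step told here lies inside that range. With 2.6 kcal/mol taken off, the electronic barrier met the barrier with zero-point energy within 1.1 kcal/mol in at least four of five counted steps; the same serves for a further step of the class. On this step the rule predicts 65.6 kcal/mol, the calculation finds 65.5 kcal/mol, 0.1 kcal/mol away, inside the margin.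

How often such an estimate holds was counted on some computed cases of the class; for further cases it may hold less often.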